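A: `[Au+:3]<-1(<-[CH:5]#[C:6]1CN[C:1](=[O:4])/C(O)=C/C(c1c(C)c2c(ccc(Br)c2)o1)=O)<-[P:2](C(C)(C)C)(C(C)(C)C)c1ccccc1-c1ccccc1>>[Au:3](<-[P:2](c1c(-c2ccccc2)cccc1)(C(C)(C)C)C(C)(C)C)/[CH:5]=[C:6]1/[O:4][C:1](=[NH+]C1)/C(=C/C(=O)c1oc2ccc(cc2c1C)Br)O`

B: Begin at the bromine on the benzene half of the benzofuran. The furan half carries a methyl group and, on the carbon beside its oxygen, a ketone.

A: After the ketone comes a carbon with a hydrogen, joined by a double bond to a carbon with a hydroxyl group. That carbon sits on the amide carbon C1, which has O4 as its carbonyl oxygen.

B: From C1 the chain runs through the amide nitrogen and a methylene group to C6, and the triple bond C5-C6 ends in a hydrogen on C5. Both alkyne carbons sit side-on at the metal. In the starting complex Au3 holds a biphenylyl di-tert-butylphosphine.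

A: The source of both energies and geometries is OrbMol v2, a neural network potential. The system bears a single positive charge overall, with no counterion.

B: Which atoms move? By the drawing, C6-O4 forms, and Au3-C6 breaks. What happens here is the closure of a five-membered ring by an amide oxygen on a gold-bound alkyne. Its members are C6, O4, C1, the nitrogen and the methylene carbon.

A: How far apart are the reacting atoms along the way?

B: At the saddle point C6-O4 is 2.08 Å, at the end 1.48 Å. Au3-C6 moves from 2.35 Å at the start to 2.71 Å in the transition structure and to 3.00 Å at the end.

A: Does Au3 keep hold of C5?

B: Au3-C5 is 2.26 Å at the start, 2.11 Å at the transition state and 2.06 Å at the end. The angle Au3-C5-C6 reads 105° at the transition state, against 79° at the start and 125° at the end. The angle P2-Au3-C5 is 177° at the transition state and 176° at the end.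

A: And what happens to the alkyne and the carbonyl?

B: At the saddle point C5-C6 reads 1.25 Å; it is 1.22 Å at the start and 1.31 Å at the end. O4-C1 measures 1.23 Å at the saddle, against 1.22 Å at the start and 1.28 Å at the end.

A: OrbMol v2 aims to copy ωB97M-V/def2-TZVPD; a small network trained at this level on similar steps corrected the electronic energies. What does the step cost?

B: Gas-phase electronic energy is meant, counted from the starting form. The path passes through a saddle point 14.0 kcal/mol above the start. One initial conformer underlies the barrier. Counted from the start, the final form is 2.2 kcal/mol higher. From there the path carries an activation barrier of 11.8 kcal/mol for the way back.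

A: The remaining steps of the cycle were left out.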